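`CCC(=O)C[C@@:9]1([O:4]C)[N:1]=[N:8]1`

Bonds to break: C9-N1 and C9-N8, in `CCC(=O)C[C@@:9]1([O:4]C)[N:1]=[N:8]1>>CCC(=O)C[C:9][O:4]C.[N:1]#[N:8]`.

The step drawn here, read from left to right, is a loss of dinitrogen from a diazirine to a carbene.

Start with the reactant. It has a three-membered ring of C9, N1 and N8, with a double bond between N1 and N8. Neither nitrogen carries a substituent, so each one is bonded to C9 and to the other nitrogen and nothing else. C9 is the ring's one carbon, and it holds two substituents outside the ring: a methoxy group, attached through O4, and a methylene group that links it to a ketone carbonyl. The carbonyl carbon also bears an ethyl group. Nothing forms a new bond between separate atoms here. Once C9-N1 and C9-N8 are lost, one molecule has become two. N1-N8 rises to a triple bond in the dinitrogen, `N#N`. C9 is left with two bonds, one to O4 and one to the methylene carbon, and it is the carbene centre of `CCC(=O)C[C]OC`. Neither product carries a formal charge.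

A barrier is counted from the reactant at its lowest located minimum; the barriers told here are electronic energies, all at B3LYP-D3(BJ)/def2-SVP; no structure was relaxed in a solvent model: each such model acts on the gas-phase geometries as they are. This step has a barrier of 27.3 kcal/mol in a conductor-like polarizable continuum model of acetonitrile and one of 27.4 kcal/mol in the SMD (solvation model based on density) continuum model of acetonitrile, and the shift is +0.1 kcal/mol. Among the steps counted for the class, 105 in all, the shift of the barrier has +0.6 kcal/mol as its median and +0.1 kcal/mol to +1.0 kcal/mol as the span of eight in ten; this step, itself counted, lies at the lower edge of that span. Turning to a further step of this class, the barrier in the conductor-like model of acetonitrile plus 0.6 kcal/mol serves as the estimate of the one in the SMD model of acetonitrile; the margin on that is 0.5 kcal/mol (so far does the span reach from its median); the margin takes up the spread of the shift: how near a continuum model comes to a real solvent is another matter; with 0.5 kcal/mol of margin on 0.6 kcal/mol, eight cases of ten share the sign of the shift, while its size runs from +0.1 kcal/mol to +1.0 kcal/mol. Taking this step as the case, 27.3 kcal/mol plus 0.6 kcal/mol is 27.9 kcal/mol; the calculation in the SMD model of acetonitrile gives 27.4 kcal/mol, so that 0.5 kcal/mol lies between the two, inside the margin; without the 0.6 kcal/mol of the rule the gap is 0.1 kcal/mol, the smaller of the two: here the 0.6 kcal/mol takes the estimate further off.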